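`CC[C@@H:2](c1ccncc1)[C:5](=O)[CH:7]=[N+:4]=[N-:6]>>CC[C@@H:2](c1ccncc1)[CH:7]=[C:5]=O.[N:4]#[N:6]`

`CC[C@@H:2](CC(=O)OC)[C:5](=O)[CH:7]=[N+:4]=[N-:6]>>CC[C@@H:2](CC(=O)OC)[CH:7]=[C:5]=O.[N:4]#[N:6]`

The two reactions drawn here belong to one class: read from left to right, each is a Wolff rearrangement.

Common to the 4-pyridyl member and the (methoxycarbonyl)methyl member is a diazoketone: C5 is a carbonyl carbon, bonded to C2 on one side and to C7 on the other. C7 carries one hydrogen and the diazo unit, with N4 bonded to C7 and N6 at the terminus. C2 is a tertiary carbon that carries a hydrogen and an ethyl group in both molecules. As drawn, C2-C5 breaks, C2-C7 forms and C7-N4 breaks. C5-C7 rises to a double bond, and N4-N6 to a triple bond. The organic product of each reaction is a ketene, with C5 bearing the oxygen and C7 bearing C2 and a hydrogen. Dinitrogen, from N4 and N6, is the other product. The one group that is changed is the remaining substituent on C2, an atom that loses a bond and gains a bond in the rearrangement. In the 4-pyridyl member that substituent is a pyridine ring, joined to C2 through the ring carbon opposite the ring nitrogen. In the (methoxycarbonyl)methyl member it is a methylene carbon that bears a methyl ester.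

The level and the medium stay the same throughout: B3LYP-D3(BJ)/def2-SVP, in the gas phase; a gap is called only where it is larger than 1.0 kcal/mol; for either member a barrier is the height above the reactant at its lowest located minimum; both kinds of energy rest on the geometries computed at B3LYP-D3(BJ)/def2-SVP, and the harmonic frequencies are computed there too; to get the zero-point-corrected energy, the harmonic vibrations' zero-point energy is added to the electronic energy.

The 4-pyridyl member's barrier stands at 43.5 kcal/mol and the (methoxycarbonyl)methyl member's at 41.9 kcal/mol in electronic energy: the two lie 1.6 kcal/mol apart, and the (methoxycarbonyl)methyl member has the lower barrier.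

The 4-pyridyl member comes to a barrier of 39.7 kcal/mol in the zero-point-corrected energy, the (methoxycarbonyl)methyl member to one of 38.2 kcal/mol: the (methoxycarbonyl)methyl member has the lower one, by 1.5 kcal/mol.

Between electronic energy and the zero-point-corrected energy the two barriers move by -3.8 kcal/mol (the 4-pyridyl member) and -3.7 kcal/mol (the (methoxycarbonyl)methyl member); the gap, the (methoxycarbonyl)methyl member's barrier less the 4-pyridyl member's, goes from -1.6 kcal/mol to -1.5 kcal/mol: a move of 0.1 kcal/mol.

Over 135 counted pairs, made of 108 reactions of this class, by size, the median move is 3.7 kcal/mol for a barrier and 0.2 kcal/mol for a gap, and eight gaps of ten move by 0.4 kcal/mol or less; among the 64 pairs with a called gap in electronic energy the order is the same in the zero-point-corrected energy for 54, the other way round for none and too close to call for 10; this pair is among those counted.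

With a further pair of the class in view, carry the gap over from electronic energy to the zero-point-corrected energy unchanged and allow 0.4 kcal/mol, which covers eight cases of ten; the barriers themselves move at least twice as far: 3.7 kcal/mol in the median against 0.2 kcal/mol; these numbers leave aside how near the harmonic treatment comes to the truth.

This pair's gap moves by 0.1 kcal/mol, within the 0.4 kcal/mol that eight of ten keep; and the order stands: the lower barrier is the (methoxycarbonyl)methyl member's in electronic energy and in the zero-point-corrected energy.

How often such an estimate holds was counted on some computed cases of the class; for further cases it may hold less often.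

Outside that comparison, on the same geometries, the more reliable ωB97M-V/def2-TZVP gives electronic barriers of 32.6 kcal/mol for the 4-pyridyl member and 31.4 kcal/mol for the (methoxycarbonyl)methyl member.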